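Notes to self on the ring opening of `OC1CC1O` with `C#CC`, giving `C=C(C)CC(O)C=O`. The labelled reaction is `OC1[CH2:4][CH:8]1[OH:2].C[C:1]#[CH:3]>>C[C:1](=[CH2:3])[CH2:4]C(O)[CH:8]=[O:2]`.

What the drawings show. The three-membered ring holds C4, C8 and one further carbon. C4 is a methylene carbon. C8 carries the hydroxyl group made of O2 and H2. The unlabelled ring carbon carries a second hydroxyl group that is still there in the product. In the alkyne, C1 bears the methyl group and C3 is the terminal carbon with one hydrogen.

Bonds that must change. C3-H2 forms and C4-C1 forms. O2-H2 breaks and C4-C8 breaks. C8-O2 rises to a double bond, which gives the aldehyde group. C1-C3 goes from triple to double as drawn. The reacting atoms H2, O2, C8, C4, C1 and C3 make up a ring of six atoms in the transition state.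

What one would expect from the structures alone. The forecaster pictured the hydroxyl hydrogen and the ring bond doing the job that an allylic hydrogen and a double bond do in an ene reaction. The forecaster reasoned that opening the small ring and making a carbonyl group should drive the step. It thought that the alkyne would be a poor partner and that cutting a sigma bond should cost extra, so the barrier was expected near the top of the pericyclic range. On timing, the forecaster argued that H2 should be the most mobile atom. It reasoned that the oxygen lone pair would push toward C8 only once H2 starts to leave, and that this push should be what weakens C4-C8. The hydrogen transfer to C3 was therefore expected to run ahead of the ring cleavage. The forecaster still expected one continuous passage with no shoulder. It judged that a strong driving force set against a difficult reorganisation should put the transition state about midway.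

Conventions, then the path. For the energies, barriers are counted from the complex of the two partners; unless something else is named they are given in electronic energy, in the gas phase, at B3LYP-D3(BJ)/def2-SVP. For the bonds, the bond orders are of Wiberg's kind, in the IAO basis and the charges are IAO charges.

Start at the reactant end and look at the distance from H2 to C3 and at the state of the ring bond: at 1% of the stretch of the path in which the bonds change the electronic energy at B3LYP-D3(BJ)/def2-SVP in the gas phase is 17.8 kcal/mol above the complex of the two partners, with C3-H2 at 1.73 Å (bond order 0.09), C4-C1 at 2.57 Å (0.03), O2-H2 at 0.98 Å (0.76), C4-C8 at 1.55 Å (0.92).

Where is the top? The calculation gives a barrier of 37.1 kcal/mol in electronic energy above the complex of the two partners at B3LYP-D3(BJ)/def2-SVP in the gas phase. A single-point energy on the same geometry gives a barrier of 44.8 kcal/mol in electronic energy above the complex of the two partners at ωB97M-V/def2-TZVP//B3LYP-D3(BJ)/def2-SVP in the gas phase. On the height: the blind forecast of 36.0 kcal/mol for the barrier in electronic energy above the complex of the two partners at B3LYP-D3(BJ)/def2-SVP in the gas phase lies 1.1 kcal/mol under the calculated value and counts as a hit. As for the place of the top, the transition state comes at 32% of the stretch of the path in which the bonds change. On the position: the blind forecast that the transition state would be central holds: judged by how far the bond changes have come, the transition state is central.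

What do the two bonds to H2 look like against the two carbon-carbon bonds there? In the calculation, at the transition state, O2-H2 and C3-H2 are about equally far along, and C3-H2 is further along than C4-C8 at the transition state. On the sequence along the whole path: the blind forecast that C3-H2 would change before C4-C8 along the path has the numbers leaning in its favour: they put C3-H2 ahead, though not by enough on every measure for a firm call.

Next, go toward the product end and check who owns H2 and what remains between C4 and C8: at 74% of the stretch of the path in which the bonds change the electronic energy at B3LYP-D3(BJ)/def2-SVP in the gas phase is 3.0 kcal/mol above the complex of the two partners, with C3-H2 at 1.10 Å (bond order 0.89), C4-C1 at 2.01 Å (0.82), O2-H2 at 1.82 Å (0.04), C4-C8 at 2.06 Å (0.16).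

On the shape of the path: the blind forecast that the path would run in one stage holds: the path runs in one stage.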